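`FC(F)(F)[n:7]1[n:1][n:9][c:8](-c2ccccc2)[n:6]1`

Start with what sits where. Every member is a five-membered ring of four nitrogens and one carbon, and the ring runs N7, N1, N9, C8, N6 and back to N7. C8 is the one carbon and carries a phenyl group in all four members. The group that varies sits on N7, with N6 standing between N7 and C8. Drawn with labels for the trifluoromethyl member, the ring is `FC(F)(F)[n:7]1[n:1][n:9][c:8](-c2ccccc2)[n:6]1`, and the whole step is `FC(F)(F)[n:7]1[n:1][n:9][c:8](-c2ccccc2)[n:6]1>>FC(F)(F)[N-:7][N+:6]#[C:8]c1ccccc1.[N:1]#[N:9]`.

Two ring bonds break, C8-N9 and N7-N1. N1 and N9 leave as dinitrogen, `N#N`. The rest is an open chain with N7 at one end, N6 in the middle and C8 at the other end: `FC(F)(F)[N-:7][N+:6]#[C:8]c1ccccc1`. As drawn, N7 bears a formal minus charge, N6 a formal plus, and a triple link joins N6 to C8. So the varied group sits directly on a reacting atom, and the phenyl on C8 stays the same throughout.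

Three kinds of group as drawn, and in each a carbon is the atom bound to N7. The trifluoromethyl member has a carbon with three fluorines there. The ethyl and propyl members have open carbon chains, `CC[n:7]1[n:1][n:9][c:8](-c2ccccc2)[n:6]1` and `CCC[n:7]1[n:1][n:9][c:8](-c2ccccc2)[n:6]1`. The 4-methylphenyl member has a benzene ring on N7, with a methyl group at the opposite point of that ring: `Cc1ccc(-n2nnc(-c3ccccc3)n2)cc1`.

From the structures alone, the ranking should follow how well each group copes with the negative charge that would develop on N7. The forecaster also reasoned that a group might disturb the delocalisation of the reactant ring. The forecaster reasoned that the trifluoromethyl group would act as the strongest acceptor by induction. It expected that group to stabilise the anionic nitrogen of the product and to weaken the delocalisation in the ring, and it expected the lowest barrier there. The forecaster thought that the 4-methylphenyl group would conjugate with N7 and spread charge into its own ring. That should also lower the barrier, but the forecaster expected a weaker effect because the methyl would push some density back and the ring would already be partly conjugated in the reactant. The forecaster judged the ethyl and propyl groups weak donors pushing density toward a nitrogen wanting negative charge, and it expected the highest barriers from them. Between those two the gap should be tiny; the forecaster judged propyl the slightly stronger donor and expected ethyl just below propyl.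

Now the calculation. What follows is electronic energy at ωB97M-V/def2-TZVP on geometries from B3LYP-D3(BJ)/def2-SVP in the gas phase wherever nothing else is named, with each barrier counted from the minimum at the reactant end of the path.

On to the ordering of the four barriers. The blind forecast that the barriers would rise in the order the trifluoromethyl member, the 4-methylphenyl member, the ethyl member and the propyl member holds as far as the calculation tells them apart: in rising order of the barrier in electronic energy above the minimum at the reactant end of the path at ωB97M-V/def2-TZVP//B3LYP-D3(BJ)/def2-SVP in the gas phase: the trifluoromethyl member, 37.2 kcal/mol; the 4-methylphenyl member, 47.7 kcal/mol; the ethyl member, 52.0 kcal/mol, and the propyl member, 52.2 kcal/mol, about the same. The spread across the four comes to a range of 15.0 kcal/mol between the lowest and the highest value of the barrier in electronic energy above the minimum at the reactant end of the path at ωB97M-V/def2-TZVP//B3LYP-D3(BJ)/def2-SVP in the gas phase in the series.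

What else moves from member to member? One quantity at a time, starting with the reaction energy. In rising order of the reaction energy in electronic energy between the minima at the two ends of the path at ωB97M-V/def2-TZVP//B3LYP-D3(BJ)/def2-SVP in the gas phase: the trifluoromethyl member, 7.5 kcal/mol; the 4-methylphenyl member, 21.9 kcal/mol; the ethyl member, 27.2 kcal/mol, and the propyl member, 27.4 kcal/mol, about the same. Does the reaction energy go along with the barrier here?

Among the four members, in every pair that differs in both, the lower barrier in electronic energy above the minimum at the reactant end of the path at ωB97M-V/def2-TZVP//B3LYP-D3(BJ)/def2-SVP in the gas phase goes with the lower reaction energy between the minima at the two ends of the path.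

Turning to geometry, the bond to watch is C8-N9, one of the two that break. In rising order of the length of C8-N9 at the transition state: the trifluoromethyl member, 1.75 Å; the 4-methylphenyl member, 1.79 Å; the ethyl member, 1.83 Å, and the propyl member, 1.83 Å, about the same. And the C8-N9 distance at the transition state, does it go along with the barrier?

Among the four members, in every pair that differs in both, the lower barrier in electronic energy above the minimum at the reactant end of the path at ωB97M-V/def2-TZVP//B3LYP-D3(BJ)/def2-SVP in the gas phase goes with the shorter C8-N9 distance at the transition state.

Now on to the electrons at the saddle point. By bond order is meant the Wiberg bond order in the IAO basis, by charge the IAO charge, at B3LYP-D3(BJ)/def2-SVP. The two breaking bonds have made 67% of their change in bond order on average at the transition state of the trifluoromethyl member, and the two breaking bonds have made 69% of their change in bond order on average at the transition state of the 4-methylphenyl member. The remaining two come next: the two breaking bonds have made 69% of their change in bond order on average at the transition state of the ethyl member, and the two breaking bonds have made 69% of their change in bond order on average at the transition state of the propyl member. The transition state is late in all four members. How evenly do the bonds change? The measure stands at a synchronicity of 0.86 at the transition state of the trifluoromethyl member and a synchronicity of 0.88 at the transition state of the 4-methylphenyl member. For the remaining two it stands at a synchronicity of 0.91 at the transition state of the ethyl member and a synchronicity of 0.91 at the transition state of the propyl member.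

Then the atoms of the open chain, one at a time. In rising order of the charge on N7 at the transition state: the trifluoromethyl member, -0.26 e; the ethyl member, -0.18 e, and the propyl member, -0.18 e, and the 4-methylphenyl member, -0.17 e, about the same. At the other end of that chain sits C8. In rising order of the charge on C8 at the transition state: the ethyl member, 0.10 e, and the propyl member, 0.10 e, and the 4-methylphenyl member, 0.12 e, about the same; the trifluoromethyl member, 0.15 e.

The pair that leaves as dinitrogen comes at the end. The calculation has N9 with a charge of -0.03 e at the transition state of the trifluoromethyl member and N9 with a charge of -0.05 e at the transition state of the 4-methylphenyl member. For the remaining two there are N9 with a charge of -0.07 e at the transition state of the ethyl member and N9 with a charge of -0.07 e at the transition state of the propyl member. Its partner N1 remains. In rising order of the charge on N1 at the transition state: the ethyl member, -0.06 e, and the propyl member, -0.06 e, about the same; the 4-methylphenyl member, -0.03 e; the trifluoromethyl member, 0.01 e. Does the charge on N1 go along with the barrier?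

Among the four members, in every pair that differs in both, the lower barrier in electronic energy above the minimum at the reactant end of the path at ωB97M-V/def2-TZVP//B3LYP-D3(BJ)/def2-SVP in the gas phase goes with the more positive charge on N1 at the transition state.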